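`CO[C:1]([CH:3]=[CH2:9])=[CH2:5].C/[CH:6]=[CH:2]/C#N`

Two dienes meet the same partner, `C/[CH:6]=[CH:2]/C#N`, and they differ in one group on C1: a methoxy group in `[CH2:9]=[CH:3][C:1](=[CH2:5])OC`, a chloro group in `[CH2:9]=[CH:3][C:1](=[CH2:5])Cl`. C1 is bonded to C3 and C5. It stands next to C5, one end of the diene, and it takes part in neither of the two new carbon-carbon links. On the partner, C2 carries the cyano group and C6 carries the methyl group. C5-C6 forms and C9-C2 forms, which closes a ring of six atoms. C3-C1 rises to a double bond, while C1-C5, C9-C3 and C2-C6 each drop to a single bond.

What should the group on C1 do to the barrier? The forecaster reasoned that the oxygen lone pair of the methoxy group would push density into the diene and raise its occupied frontier orbital. That should shrink the gap to the empty orbital of the partner. The forecaster thought the chlorine lone pairs would overlap poorly with carbon, and it expected the chloro diene to behave close to an unsubstituted one. The forecaster expected the methoxy member to have the lower barrier, and it guessed a size for the gap.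

What follows is electronic energy at ωB97M-V/def2-TZVP on geometries from B3LYP-D3(BJ)/def2-SVP in the gas phase wherever nothing else is named, with each barrier counted from the separated molecules. The blind forecast that the methoxy member would have the lower barrier does not hold: the barrier in electronic energy above the separated molecules at ωB97M-V/def2-TZVP//B3LYP-D3(BJ)/def2-SVP in the gas phase for the chloro member, 20.2 kcal/mol, is lower than that for the methoxy member, 21.4 kcal/mol. On the size of the gap, the blind forecast of 3.5 kcal/mol for the gap by which the methoxy member would lie below the other, both barriers taken in electronic energy above the separated molecules at ωB97M-V/def2-TZVP//B3LYP-D3(BJ)/def2-SVP in the gas phase, came out 4.7 kcal/mol too large. In the calculation, the barrier in electronic energy above the separated molecules at ωB97M-V/def2-TZVP//B3LYP-D3(BJ)/def2-SVP in the gas phase of the chloro member lies 1.2 kcal/mol below that of the methoxy member. For the same pair, the computed barriers on the geometry method add that the barrier in electronic energy above the separated molecules at B3LYP-D3(BJ)/def2-SVP in the gas phase for the methoxy member, 14.7 kcal/mol, and that for the chloro member, 13.9 kcal/mol, are about the same.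

What does each transition state look like? The charges are IAO charges and the bond orders are of Wiberg's kind, in the IAO basis, at B3LYP-D3(BJ)/def2-SVP. The transition state is early in both members. The group stands on C1, and C5 is bonded to C1. The next bond to ask about is C5-C6, and then C9-C2 at the other end of the diene. At the transition state of the methoxy member, C9-C2 is less advanced than C5-C6. Across the pair, the two members are about the same in the share of its change in bond order that C9-C2 has made, the share of its change in bond order that C5-C6 has made, the charge on C9 and the charge on C6, all at the transition state.

Where does the step end? The reaction energy in electronic energy between the separate, relaxed molecules of the two sides at ωB97M-V/def2-TZVP//B3LYP-D3(BJ)/def2-SVP in the gas phase for the methoxy member, -46.4 kcal/mol, and that for the chloro member, -46.8 kcal/mol, are about the same.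

Two charges remain to be read, on C5 beside the changed group and on C2 under the cyano group. At C5, the charge on C5 at the transition state of the methoxy member, -0.32 e, is more negative than that at the transition state of the chloro member, -0.27 e. At C2, the charge on C2 at the transition state of the chloro member, -0.21 e, is more positive than that at the transition state of the methoxy member, -0.24 e.

Does the charge on C5 go along with the barrier here?

In this pair the lower barrier in electronic energy above the separated molecules at ωB97M-V/def2-TZVP//B3LYP-D3(BJ)/def2-SVP in the gas phase goes with the less negative charge on C5 at the transition state.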